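Take the reactant end of the path, before any bond has started to change. The step as drawn is `O=[N+]([O-])c1ccc([C@@H:8]([CH:5]=[CH2:1])[O:7][C:3](C(Cl)(Cl)Cl)=[NH:6])cc1>>O=[N+]([O-])c1ccc(/[CH:8]=[CH:5]/[CH2:1][NH:6][C:3](C(Cl)(Cl)Cl)=[O:7])cc1`. The step drawn here, read from left to right, is a [3,3]-sigmatropic rearrangement of an allylic imidate to an amide (the Overman type).

The left-hand structure holds the six reacting atoms as an open chain: C1, C5, C8, O7, C3 and N6. C1 is the methylene end of a carbon-carbon double bond to C5. C5 carries one hydrogen and is joined by a single bond to C8. C8 is the stereocentre of the reactant: it carries one hydrogen, O7 and a phenyl ring, and that ring bears a nitro group para to C8. O7 links C8 to C3, the carbon of the imidate group. C3 is double-bonded to N6, which carries one hydrogen, and C3 also bears a trichloromethyl group. N6 and C1 stand at the two ends of the chain and share no bond in the reactant.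

Reading across to the right-hand structure, one bond between the chain's atoms is new and one is gone. N6-C1 forms, and O7-C8 breaks. The other four bonds of the chain change order: C3-O7 rises to a double bond, N6-C3 drops to a single bond, C8-C5 rises to a double bond, and C5-C1 drops to a single bond. The product is an amide. C3 now carries O7 as its carbonyl oxygen, N6 with its one hydrogen, and the trichloromethyl group. N6 is attached to C1, a methylene group bound to C5. The carbon-carbon double bond now lies between C8 and C5 and is drawn trans, with the nitrophenyl ring on C8 and C1 on C5 at opposite sides. The stereocentre of the left-hand structure is gone from the right-hand one.

The groups at the reacting atoms are these. The aryl ring stands on C8, at one end of O7-C8, the bond that breaks. The trichloromethyl group stands on C3, the atom between O7 and N6. C1 and C5 bear hydrogens alone beyond the chain. At the saddle point the six reacting atoms form a ring, a chair.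

At B3LYP-D3(BJ)/def2-SVP in the gas phase: electronic energies, counted from the minimum at the reactant end of the path; a bond's progress is the share made of its change in Wiberg bond order between the path's two ends. The barrier comes to 26.6 kcal/mol, the reaction energy to -24.2 kcal/mol. At the saddle point N6-C1 measures 2.36 Å (bond order 0.22) and O7-C8 measures 1.99 Å (bond order 0.36). There the two forming and breaking bonds have come 41% of their way on the mean; in its class, 127 steps computed alike, the median is 45% and eight of ten lie between 41% and 47%: this step lies at the lower edge of that span, within a point of its end. Halved at the median of their reaction energies, -20.0 kcal/mol, these steps show a median of 44% at the saddle points of the more downhill half and of 46% in the other half: 2 points apart, the more downhill half the less far along, but step by step the tie is weak (a correlation of +0.46 between reaction energy and progress; under +0.50): in this class the two halves do not part clearly; this step is of the more downhill half. Beside two other classes computed alike, from the most downhill on, each with its median reaction energy and the median of how far the bonds have come at its saddle points: 78 steps of the kind a Diels-Alder reaction with an alkyne as the dienophile: -54.9 kcal/mol, 29%; this step's own class, 127 steps: -20.0 kcal/mol, 45%; 51 steps of the kind a ring opening of an aziridine to an azomethine ylide: -1.2 kcal/mol, 58%. Of every 100 steps of this step's class 0 have the bond in N6-C1's place further along at the saddle point, 94 the one in O7-C8's place, and in 6 the two are level or no call can be made; in this step O7-C8 is the further along. On a next step of this step's class allow for 4 points to either side of the class's median: eight of ten or more of its steps lie within that. With the geometries unchanged, a better level, ωB97M-V/def2-TZVP, gives this step a barrier of 33.6 kcal/mol and a reaction energy of -19.4 kcal/mol. At ωB97M-V/def2-TZVP the median reaction energy for this step's class would be about -17 kcal/mol in place of -20.0 kcal/mol. At ωB97M-V/def2-TZVP the median reaction energy for the ring opening of an aziridine to an azomethine ylide would be about +7 kcal/mol in place of -1.2 kcal/mol, so over half of the steps counted for it are uphill, not downhill.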